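Start with the two molecules as drawn, before you think about any energy. In `N#CC[N:2]=[N+:6]=[N-:1]` you see a chain of three nitrogens, N2, N6 and N1. N2 carries a methylene with a cyano group on it, and N1 is the bare end of the chain. In `O=[N+]([O-])[CH:9]=[CH2:5]` the double bond joins C9, which bears the nitro group, to C5, a methylene end with no substituent.

What has to happen? Each end of the nitrogen chain must bond to one carbon of the alkene, and a ring of five atoms closes. Two bonds form, and you have two ways to pair the ends. The substituted carbon at terminal nitrogen path forms N2-C5 and N1-C9: `N#CC[N:2]=[N+:6]=[N-:1].O=[N+]([O-])[CH:9]=[CH2:5]>>N#CC[N:2]1[N:6]=[N:1][C@H:9]([N+](=O)[O-])[CH2:5]1`. The substituted carbon at substituted nitrogen path forms N2-C9 and N1-C5: `N#CC[N:2]=[N+:6]=[N-:1].O=[N+]([O-])[CH:9]=[CH2:5]>>N#CC[N:2]1[N:6]=[N:1][CH2:5][C@H:9]1[N+](=O)[O-]`. On both paths C5-C9 drops to a single bond, and N2-N6 drops to a single bond too.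

Which pairing would you pick from the structures alone? The forecaster reasoned that the filled orbital of the azide would meet the empty orbital of the alkene. The forecaster mistakenly expected the largest lobe of the filled orbital on N1, though in an azide it lies on the substituted nitrogen, here N2. The forecaster expected the largest lobe of the empty orbital on C5. On the mistaken premise about N1, large lobe on large lobe should pair N1 with C5 and should leave N2 to close onto C9. The forecaster pictured negative charge building on C9 in that pairing, where the nitro group should spread it. A penalty was expected too, with the cyanomethyl group and the nitro group next to each other in the forming ring. The forecaster judged that this penalty should count for less than the orbital matching. The forecaster expected that the substituted carbon at substituted nitrogen path would have the lower barrier. The forecaster guessed a gap between the two barriers as well.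

One convention comes in now: energies are given in electronic energy at ωB97M-V/def2-TZVP//B3LYP-D3(BJ)/def2-SVP in the gas phase, unless something else is named, and a barrier is counted from the separated molecules. The blind forecast that the substituted carbon at substituted nitrogen path would have the lower barrier does not hold: the barrier in electronic energy above the separated molecules at ωB97M-V/def2-TZVP//B3LYP-D3(BJ)/def2-SVP in the gas phase on the substituted carbon at substituted nitrogen path, 16.8 kcal/mol, is higher than that on the substituted carbon at terminal nitrogen path, 15.5 kcal/mol. As for the separation between the two, the blind forecast of 3.0 kcal/mol for the gap by which the substituted carbon at substituted nitrogen path would lie below the other, both barriers taken in electronic energy above the separated molecules at ωB97M-V/def2-TZVP//B3LYP-D3(BJ)/def2-SVP in the gas phase, came out 4.3 kcal/mol too large.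

Where does that leave the fork? The substituted carbon at terminal nitrogen path is favoured over the substituted carbon at substituted nitrogen path, of the paths computed, and the barrier in electronic energy above the separated molecules at ωB97M-V/def2-TZVP//B3LYP-D3(BJ)/def2-SVP in the gas phase of the substituted carbon at terminal nitrogen path lies 1.3 kcal/mol below that of the substituted carbon at substituted nitrogen path.

Now you can walk up to the transition states themselves. The bond orders are of Wiberg's kind, in the IAO basis, at B3LYP-D3(BJ)/def2-SVP. How far have the new bonds come on each path? N2-C5 stands at 43% of its change in bond order at the transition state of the substituted carbon at terminal nitrogen path, and N1-C9 stands at 31% of its change in bond order. Turning to the other pairing, N1-C5 stands at 43% of its change in bond order at the transition state of the substituted carbon at substituted nitrogen path, and N2-C9 stands at 32% of its change in bond order. Where do these points sit along the way? The transition state is early in both paths. And side by side? The two paths are about the same in the mean share of their change in bond order that the two forming bonds have made and the synchronicity, all at the transition state.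

Go on now to the rings at the end of the two paths. The ring `N#CC[N:2]1[CH2:5][C@@H:9]([N+](=O)[O-])[N:1]=[N:6]1` has the nitro-bearing C9 bonded to N1, and the ring `N#CC[N:2]1[N:6]=[N:1][CH2:5][C@H:9]1[N+](=O)[O-]` has C9 bonded to N2. Between these two rings, the reaction energy in electronic energy between the separate, relaxed molecules of the two sides at ωB97M-V/def2-TZVP//B3LYP-D3(BJ)/def2-SVP in the gas phase on the substituted carbon at substituted nitrogen path, -33.7 kcal/mol, is lower than that on the substituted carbon at terminal nitrogen path, -30.6 kcal/mol.

Finally, take the two barriers once more: the barrier in electronic energy above the separated molecules at B3LYP-D3(BJ)/def2-SVP in the gas phase on the substituted carbon at substituted nitrogen path, 10.3 kcal/mol, and that on the substituted carbon at terminal nitrogen path, 10.2 kcal/mol, are about the same.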